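The reactant `[CH2:4]=[C:1](C#N)[C:7](C)(C)[CH2:6][OH:2]` carries a quaternary carbon, C7, with four neighbours to sort out. Two of them are methyl groups. The third is C6, a methylene carbon that bears the hydroxyl group O2-H2. The fourth is C1, an alkene carbon that also holds a cyano group and is doubly bonded to the terminal methylene carbon C4.

Which bonds must change to reach `C[C:7](C)=[C:1]([CH3:4])C#N` and `[CH2:6]=[O:2]`? C4-H2 forms, O2-H2 breaks and C7-C6 breaks. In the drawn structures C6-O2 rises to a double bond, C7-C1 rises to a double bond, and C1-C4 drops to a single bond. Counting H2, O2, C6, C7, C1 and C4 gives a ring of six atoms, and this is the ring of the transition state.

What would one expect from these structures alone? The forecaster reasoned that all six changes would pass through a single cyclic transition state with no intermediate, so that the path would run in one stage. The forecaster judged that releasing the small carbonyl fragment should cost energy, so that the transition state would be late. It reasoned that the hydroxyl hydrogen would be readily given up, so that O2-H2 should change before C7-C6. The forecaster thought that the cyano group would make C4 a reluctant receiver of the hydrogen, and it expected the barrier to be of the size it thought usual for gas-phase fragmentations of this kind.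

Two conventions come before the numbers. For the energies, what follows is electronic energy at B3LYP-D3(BJ)/def2-SVP in the gas phase wherever nothing else is named, with each barrier counted from the minimum at the reactant end of the path. For the bonds, by bond order is meant the Wiberg bond order in the IAO basis, by charge the IAO charge.

Where do the three bonds of the hydrogen transfer and the cleavage stand near the reactant end? The calculation gives a point there: 2% into the stretch of the path in which the bonds change, the electronic energy at B3LYP-D3(BJ)/def2-SVP in the gas phase stands at 8.7 kcal/mol above the minimum at the reactant end of the path; C4-H2 is 1.95 Å long (bond order 0.05), O2-H2 is 0.97 Å long (0.81), C7-C6 is 1.65 Å long (0.89).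

How high is the top of the path? The calculation gives a 37.0 kcal/mol barrier in electronic energy above the minimum at the reactant end of the path at B3LYP-D3(BJ)/def2-SVP in the gas phase. On the same geometries the second method gives a 44.6 kcal/mol barrier in electronic energy above the minimum at the reactant end of the path at ωB97M-V/def2-TZVP//B3LYP-D3(BJ)/def2-SVP in the gas phase. On the height: the blind forecast of 43.0 kcal/mol for the barrier in electronic energy above the minimum at the reactant end of the path at B3LYP-D3(BJ)/def2-SVP in the gas phase came out 6.0 kcal/mol too high.

Where along the path does that top lie? In the calculation, the transition state lies at 47% of the stretch of the path in which the bonds change. On the position: the blind forecast that the transition state would be late does not hold: judged by how far the bond changes have come, the transition state is central.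

Do the hydrogen transfer and the carbon-carbon cleavage go one by one? For the two breaking bonds, O2-H2 reaches half of its change at 46% of the stretch of the path in which the bonds change, and C7-C6 reaches half of its change at 46% of that stretch. For the new bond to hydrogen, C4-H2 reaches half of its change at 47% of that stretch. On the sequence: the blind forecast that O2-H2 would change before C7-C6 along the path stays open: the calculation does not settle it.

What remains to look at beyond the top is the distance between H2 and the oxygen it has left, and the gap between C7 and the departing carbon C6. The calculation gives a point on the product side: 76% into the stretch of the path in which the bonds change, the electronic energy at B3LYP-D3(BJ)/def2-SVP in the gas phase stands at 23.1 kcal/mol above the minimum at the reactant end of the path; C4-H2 is 1.10 Å long (bond order 0.84), O2-H2 is 1.74 Å long (0.08), C7-C6 is 2.26 Å long (0.14).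

Does anything interrupt the path between its two ends? On its shape: the blind forecast that the path would run in one stage holds: the path has a single stage.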